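Question: how high is the barrier for closing `C/[CH:7]=[C:6](O)/[C:1](O)=[N:8]\N` to `C[C@@H]1C(O)=C(O)N1N`, and how does the number depend on the level at which the energy is evaluated?

The ring in which the bonds change runs through C1, C6, C7 and N8, and at the saddle point these four reacting atoms form a ring of four atoms. With labels the step reads `C/[CH:7]=[C:6](O)/[C:1](O)=[N:8]\N>>C[C@H:7]1[N:8](N)[C:1](O)=[C:6]1O`. In the reactant the four atoms make an open chain. C7 carries a methyl group and a hydrogen and is drawn with a double bond to C6. C6 bears a hydroxyl group and is joined by a single bond to C1. C1 bears the second hydroxyl group and is drawn with a double bond to N8, which carries the amino group.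

The two ends of the chain meet, and C7-N8 forms. C6-C7 drops to a single bond. C1-C6 rises to a double bond. C1-N8 drops to a single bond. One bond forms and none breaks. The product is a four-membered ring in which both hydroxyl groups stand on the new double bond.

The saddle point and the minima on both sides of it were optimised at one level; each of the other levels is a single point on those geometries. What does the closure cost at the geometry's own level? What do the other two levels give? By how much does each differ from the first?

The convention comes before any energy: the level is B3LYP-D3(BJ)/def2-SVP in the gas phase and the energies are given in electronic energy, unless something else is named; a barrier is counted from the minimum at the reactant end of the path.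

For the closure of C7-N8, on the geometries optimised at B3LYP-D3(BJ)/def2-SVP, the saddle point's and those of the minima on both sides, the barrier in electronic energy above the minimum at the reactant end of the path in the gas phase comes to 61.1 kcal/mol at B3LYP-D3(BJ)/def2-SVP, 65.9 kcal/mol at M06-2X/def2-TZVP and 63.9 kcal/mol at ωB97M-V/def2-TZVP.

The reaction energies belong to a separate question, namely where the ring lies relative to the open chain. The geometry's own level yields a 28.0 kcal/mol reaction energy in electronic energy between the minima at the two ends of the path at B3LYP-D3(BJ)/def2-SVP in the gas phase. Next stands a 24.6 kcal/mol reaction energy in electronic energy between the minima at the two ends of the path at M06-2X/def2-TZVP//B3LYP-D3(BJ)/def2-SVP in the gas phase. The third value is a 23.7 kcal/mol reaction energy in electronic energy between the minima at the two ends of the path at ωB97M-V/def2-TZVP//B3LYP-D3(BJ)/def2-SVP in the gas phase.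

Now the differences in the barrier, in the same order of levels. Set against B3LYP-D3(BJ)/def2-SVP, M06-2X/def2-TZVP//B3LYP-D3(BJ)/def2-SVP raises the barrier, counted from the minimum at the reactant end of the path, by 4.7 kcal/mol, both in electronic energy in the gas phase. Set against B3LYP-D3(BJ)/def2-SVP, ωB97M-V/def2-TZVP//B3LYP-D3(BJ)/def2-SVP raises the barrier, counted from the minimum at the reactant end of the path, by 2.7 kcal/mol, both in electronic energy in the gas phase.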